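Bonds to make and break, by their labels, come from this drawing: `C[CH2:7][OH:1].COC[C@H](C)[CH:6]=[O:9]>>C[CH:7]=[O:1].COC[C@H](C)[CH2:6][OH:9]`. As drawn, from left to right, this step is an uncatalysed transfer of two hydrogens from an alcohol to a carbonyl group. H7-C6 and H1-O9 form; H7-C7 and O1-H1 break. The alcohol is ethanol: C7 carries a methyl group, H7 and one further hydrogen, and O1 carries H1. The carbonyl partner is an aldehyde: C6 is double-bonded to O9, carries one hydrogen, and is joined to a stereocentre that also bears a methyl group, a methoxymethyl group and a hydrogen. H7 passes from C7 to C6, a hop from carbon to carbon. H1 passes from O1 to O9, a hop from oxygen to oxygen. C7-O1 rises to a double bond, and ethanol becomes acetaldehyde, with one hydrogen on C7 beside its methyl group. C6-O9 drops to a single bond, and the aldehyde becomes an alcohol: C6 now holds two hydrogens, the former H7 and the one it had, and O9 holds the former H1. The zero of every barrier is the separated molecules; no structure was relaxed in a solvent model: each such model acts on the gas-phase geometries as they are; every barrier here is an electronic energy at B3LYP-D3(BJ)/def2-SVP. In the gas phase this step's barrier is 17.3 kcal/mol; in a conductor-like polarizable continuum model of toluene it is 18.7 kcal/mol, a shift of +1.4 kcal/mol with the change of medium. Looking at all 249 counted steps of this class, the median of the shifts is +1.4 kcal/mol, and +1.0 kcal/mol to +1.7 kcal/mol is the span of eight in ten; this step belongs to those counted and lies within that span. With a further step of the class in view, add 1.4 kcal/mol to the value in the gas phase, and the result estimates that step's barrier in the conductor-like model of toluene; the margin on that is 0.4 kcal/mol (so far does the span reach from its median); the margin is as wide as the shift scatters in the class and says nothing of a model's accuracy. Put to this step, the rule gives 17.3 kcal/mol plus 1.4 kcal/mol, or 18.7 kcal/mol: to the tenth the barrier computed in the conductor-like model of toluene; without the 1.4 kcal/mol of the rule the gap is 1.4 kcal/mol. This step's gas-phase barrier is better taken from ωB97M-V/def2-TZVP, which on the same geometries gives 25.9 kcal/mol.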